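I start with the reactant, `[H]/N=C/[CH2:8][CH2:7][O:2][C-:9]=[NH2+]`. O2 bridges two carbons. On one side sits C9, drawn with a negative formal charge and doubly bonded to a positively charged amino nitrogen. On the other side sits the methylene C7. C7 is joined to C8, and C8 carries H8. C8 also carries the imine carbon, whose nitrogen bears one hydrogen.

Now the products, `[H]/N=C/[CH:8]=[CH2:7]` and `N[CH:9]=[O:2]`. I compare them atom by atom. H8 ends up on C9, so C9-H8 forms. H8-C8 breaks. O2-C7 breaks, and that splits the chain into two molecules. C8-C7 rises to a double bond and lies next to the imine group in the new fragment. C9-O2 rises to a double bond, the bond from C9 to its nitrogen drops to a single bond, and what leaves is formamide.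

I count the ring that the reacting atoms make. C9, O2, C7, C8, H8, and back to C9. Five atoms. H8 passes across this ring from one carbon to the other.

My questions. Where on the path does the transition state lie? How high is it? Does H8 let go of C8 while it binds to C9, or do these two events come apart? Where do the three bond lengths stand at the top, and where on the product side?

I fix the terms. Here by bond order is meant the Wiberg bond order in the IAO basis, by charge the IAO charge. For the energies, barriers are counted from the minimum at the reactant end of the path; unless something else is named they are given in electronic energy, in the gas phase, at B3LYP-D3(BJ)/def2-SVP.

I go to the top of the path and look at H8 between its two carbons, and at the gap between O2 and C7. The calculation gives that at 48% of the stretch of the path in which the bonds change the electronic energy at B3LYP-D3(BJ)/def2-SVP in the gas phase is 21.1 kcal/mol above the minimum at the reactant end of the path, with C9-H8 at 1.49 Å (bond order 0.41), H8-C8 at 1.34 Å (0.48), O2-C7 at 1.74 Å (0.60). This point is the saddle: the transition state comes at 48% of the stretch of the path in which the bonds change.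

So the height of the step is settled. The calculation gives a 21.1 kcal/mol barrier in electronic energy above the minimum at the reactant end of the path at B3LYP-D3(BJ)/def2-SVP in the gas phase. On the same geometries it also gives a 27.0 kcal/mol barrier in electronic energy above the minimum at the reactant end of the path at ωB97M-V/def2-TZVP//B3LYP-D3(BJ)/def2-SVP in the gas phase.

Next I move past the top, toward the products. I look at the same three distances again. Which carbon holds H8 there? How wide is the gap between O2 and C7? According to the calculation, at 77% of the stretch of the path in which the bonds change the electronic energy at B3LYP-D3(BJ)/def2-SVP in the gas phase is -3.9 kcal/mol above the minimum at the reactant end of the path, with C9-H8 at 1.12 Å (bond order 0.85), H8-C8 at 2.08 Å (0.04), O2-C7 at 1.95 Å (0.22).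

That leaves the question of the hydrogen's two bonds. I have one atom, one bond given up, one bond taken on. For their order the calculation finds that along the path H8-C8 and C9-H8 change together.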